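`FC(F)(F)[C:2]#[N+:4][O-:6].COc1ccc(S(=O)(=O)[C:5]#[N:3])cc1`

Keep your eye on the ring: five atoms, running C2, N4, O6, C5, N3 and back to C2. The reaction as drawn is `FC(F)(F)[C:2]#[N+:4][O-:6].COc1ccc(S(=O)(=O)[C:5]#[N:3])cc1>>COc1ccc(S(=O)(=O)[c:5]2[o:6][n:4][c:2](C(F)(F)F)[n:3]2)cc1`. As drawn, from left to right, this step is a 1,3-dipolar cycloaddition of a nitrile oxide to a cyano group. Partner A is `[O-:6][N+:4]#[C:2]C(F)(F)F`, which bears C2, N4 and O6, and partner B is `COc1ccc(S(=O)(=O)[C:5]#[N:3])cc1`, which bears N3 and C5.

Reading the drawing: C2 and N4 share a triple bond, and so do N3 and C5. O6 carries the formal negative charge and N4 the formal positive one. The trifluoromethyl group sits on C2. The sulfonyl group, with its methoxy-bearing benzene ring, sits on C5. Two bonds have to form, C2-N3 and O6-C5.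

Open questions for myself. Do both bonds close in a single stage, or does an intermediate stand between the ends of the path? What do the two distances look like at the saddle point, and how far has each bond come there? Does either partner give electrons to the other? How high is the climb, and where does the step end?

Stage count: the path has a single stage. Its saddle point has a single imaginary frequency of 402i cm-1, and the optimised structure there has 2.02 Å for C2-N3 and 2.31 Å for O6-C5 at the transition state. The finished ring has a C2-N3 distance of 1.37 Å at the product end of the path and an O6-C5 distance of 1.34 Å.

Next, the bonding. By bond order is meant the Wiberg bond order in the IAO basis, by charge the IAO charge, at B3LYP-D3(BJ)/def2-SVP. How far have the new bonds come? C2-N3 stands at 26% of its change in bond order at the transition state, and O6-C5 stands at 17% of its change in bond order. The bond order of C2-N3 at the transition state, 0.32, is larger than that of O6-C5, 0.20. Along the path O6-C5 lags behind C2-N3. What about the bonds already present in the two partners? The calculation has a bond order of 2.11 for C2-N4 at the transition state, then a bond order of 1.41 for N4-O6 and a bond order of 2.63 for N3-C5. Where does this saddle point lie between the two ends? The two forming bonds have made 21% of their change in bond order on average, and the transition state is early.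

Now the electrons: which partner gives? The saddle point carries a net charge of -0.02 e on partner A at the transition state and a net charge of 0.02 e on partner B at the transition state. On the orbital side, the gap from the HOMO of partner A to the LUMO of partner B at B3LYP-D3(BJ)/def2-SVP, 6.4 eV, and the gap from the HOMO of partner B to the LUMO of partner A at B3LYP-D3(BJ)/def2-SVP, 6.4 eV, are about the same.

Last come the energies, so the convention goes down here. What follows is free energy (harmonic, 1 atm) at ωB97M-V/def2-TZVP on geometries from B3LYP-D3(BJ)/def2-SVP in the gas phase, with each barrier counted from the complex of the two partners, wherever nothing else is named. The climb comes out as a barrier of 19.5 kcal/mol at ωB97M-V/def2-TZVP//B3LYP-D3(BJ)/def2-SVP in the gas phase, in free energy (harmonic, 1 atm), above the complex of the two partners. The step ends with a reaction energy of -53.0 kcal/mol at ωB97M-V/def2-TZVP//B3LYP-D3(BJ)/def2-SVP in the gas phase, in free energy (harmonic, 1 atm), between the minima at the two ends of the path.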